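Student: In `C[c:5]1[nH][c:7](=O)[o:4][c:6]1O>>C[C:5]1([C:6](O)=[O:4])N[C:7]1=O`, which of the two bonds at C7 changes first, and how high is the climb?

Tutor: Start with what the drawing shows. The reactant `C[c:5]1[nH][c:7](=O)[o:4][c:6]1O` is a ring of five atoms. C7 carries an oxygen outside the ring and sits between the ring nitrogen and the ring oxygen O4. C5 carries the methyl group and is bonded to that same nitrogen. C6 carries the hydroxyl group and joins O4 to C5. In the product `C[C:5]1([C:6](=[O:4])O)N[C:7]1=O` the ring has three members, namely C5, the nitrogen and C7. C6 now hangs outside it as the carbon of a carboxylic acid group, with O4 as its doubly bonded oxygen.

The changes can be read from that. C7-C5 forms. C7-O4 breaks. C6-O4 rises to a double bond, and C6-C5 drops to a single bond. The four reacting atoms C5, C6, O4 and C7 make up a ring of four in the transition state.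

What would one expect from the structures alone? A forecaster reasoned that the pi electrons between C5 and C6 should attack C7. It thought that C7-C5 would therefore start to form while C7-O4 was still largely intact, and that the cleavage would finish only afterwards. The forecaster argued that the delocalization within the five-membered ring would have to be given up. It reasoned that C7 should be a poor electrophile, since the nitrogen and O4 were both thought to donate into it. With no proton relay at hand it expected a very costly step. The forecaster judged the product to lie well above the reactant, so it expected a late transition state. After the saddle it expected one continuous descent.

Now along the path. Two conventions come in here: unless something else is named, an energy here is an electronic energy at B3LYP-D3(BJ)/def2-SVP in the gas phase, and a barrier is counted from the minimum at the reactant end of the path. Also, the charges are IAO charges and the bond orders are of Wiberg's kind, in the IAO basis.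

Where is the top, and where do the two bonds at C7 stand there? The calculation gives the following for the molecule at that place: 43% into the stretch of the path in which the bonds change, the electronic energy at B3LYP-D3(BJ)/def2-SVP in the gas phase stands at 48.9 kcal/mol above the minimum at the reactant end of the path; C7-C5 is 2.17 Å long (bond order 0.14), C7-O4 is 2.21 Å long (0.17). On the sequence of the two bonds: the blind forecast that C7-C5 would change before C7-O4 along the path does not hold: along the path C7-O4 changes before C7-C5. On the place of the saddle: the forecast that the transition state would be late does not hold: judged by how far the bond changes have come, the transition state is central.

How high is that? For the climb the calculation gives a barrier of 48.9 kcal/mol in electronic energy above the minimum at the reactant end of the path at B3LYP-D3(BJ)/def2-SVP in the gas phase. On the same geometries the second method gives a barrier of 49.2 kcal/mol in electronic energy above the minimum at the reactant end of the path at ωB97M-V/def2-TZVP//B3LYP-D3(BJ)/def2-SVP in the gas phase. On the height: the blind forecast of 50.0 kcal/mol for the barrier in electronic energy above the minimum at the reactant end of the path at B3LYP-D3(BJ)/def2-SVP in the gas phase came out 1.1 kcal/mol too high, which counts as a hit.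

Next look at the end of the stretch, where the small ring has to be closed and O4 belongs to C6 alone. According to the calculation, 100% into the stretch of the path in which the bonds change, the electronic energy at B3LYP-D3(BJ)/def2-SVP in the gas phase stands at 29.8 kcal/mol above the minimum at the reactant end of the path; C7-C5 is 1.60 Å long (bond order 0.77), C7-O4 is 2.62 Å long (0.02).

That leaves the question of whether anything interrupts the way from one end to the other. On the course of the path: the blind forecast that the path would run in one stage holds: the path has a single stage.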